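Bonds to make and break, by label, in this step: `C[Si](C)(C)C[C-:9]([N+:8]#[C:6]C)[C:2](C)=[O:7]>>C[Si](C)(C)C[c:9]1[n:8][c:6](C)[o:7][c:2]1C`. The step drawn here, read from left to right, is a ring closure of a C-acyl nitrile ylide to an oxazole. C6-O7 has to be made, and that is the new bond on the product side; no bond has to be broken outright. On the left, the open-chain ylide has C6 as its nitrile carbon, with a methyl group on it and a triple bond to N8. N8 carries the formal plus charge and has a single bond to C9, which carries the formal minus charge. C9 also bears the trimethylsilylmethyl group and the acyl carbon C2. C2 has a methyl group of its own and a double bond to O7. On the right stands a neutral oxazole, a five-membered ring with one nitrogen and one oxygen in it. In that ring O7 sits between C2 and C6, and N8 sits between C6 and C9. With the double bonds of the oxazole drawn in localized form, C2-O7 drops to a single bond and C9-C2 rises to a double bond. C6-N8 is triple on the left and double on the right. Neither formal charge remains in the product.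

All energies are electronic energies in the gas phase; the two levels differ in how the energy is computed, not in the structures: the geometries are those of B3LYP-D3(BJ)/def2-SVP; reaction energies are differences between the reactant and the product, each at its lowest located minimum. This step's reaction energy is -41.6 kcal/mol at B3LYP-D3(BJ)/def2-SVP and -50.4 kcal/mol at ωB97M-V/def2-TZVP, a shift of -8.8 kcal/mol. Within the class, over 54 counted steps, the median shift is -7.9 kcal/mol and eight of ten fall between -8.7 kcal/mol and -6.6 kcal/mol; this step, one of those counted, lies under that span. On a further step of the class, its reaction energy at B3LYP-D3(BJ)/def2-SVP less 7.9 kcal/mol stands for the one at ωB97M-V/def2-TZVP, with a margin of 1.3 kcal/mol (how far that span reaches from its median); what the margin covers is the shift's spread among the counted steps, not the error of either level. Applied to this step, the rule turns -41.6 kcal/mol into -49.5 kcal/mol (less 7.9 kcal/mol), where ωB97M-V/def2-TZVP gives -50.4 kcal/mol, 0.9 kcal/mol away, inside the margin; without the median shift the two values lie 8.8 kcal/mol apart; since the margin is the span's longer side, a step beyond the end nearer the median can still lie inside it.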